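The ring of atoms in which the bonds change can be read from the reaction as drawn: `COC/[CH:1]=[CH:4]/[CH:6]=[CH2:5].O=C[C:7](F)=[CH2:9]>>COC[C@H:1]1[CH:4]=[CH:6][CH2:5][CH2:9][C@:7]1(F)C=O`. At the saddle point this ring has six reacting atoms, C1, C4, C6, C5, C9 and C7. C5-C9 and C1-C7 are the two bonds that form. C6-C4 rises to a double bond, while C4-C1, C5-C6 and C9-C7 each drop to a single bond. The saddle point is exo, with the formyl group s-cis to the reacting C9-C7 double bond. The step drawn here, read from left to right, is a Diels-Alder reaction. C1 carries the methoxymethyl group, and C7 carries the fluorine and the formyl group.

The saddle point and the minima on both sides were optimised at B3LYP-D3(BJ)/def2-SVP in the gas phase; each further level in this discussion is a single point on those geometries. How high is the barrier at the level of the geometries? How far does that number differ at each further level, and in which direction?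

Unless the sentence names something else, read every energy as electronic energy at B3LYP-D3(BJ)/def2-SVP in the gas phase and every barrier as measured from the separated molecules.

Consider the shifts, beginning with a change of basis set alone: with B3LYP-D3(BJ)/def2-SVP as the reference, B3LYP-D3(BJ)/def2-TZVP//B3LYP-D3(BJ)/def2-SVP gives a barrier, counted from the separated molecules, that is 4.1 kcal/mol higher, in electronic energy in the gas phase. A second functional on the original basis set comes next, and with B3LYP-D3(BJ)/def2-SVP as the reference, PBE0-D3(BJ)/def2-SVP//B3LYP-D3(BJ)/def2-SVP gives a barrier, counted from the separated molecules, that is 1.2 kcal/mol lower, in electronic energy in the gas phase. That second functional then appears with the basis set of the opening single point, and with B3LYP-D3(BJ)/def2-SVP as the reference, PBE0-D3(BJ)/def2-TZVP//B3LYP-D3(BJ)/def2-SVP gives a barrier, counted from the separated molecules, that is 2.0 kcal/mol higher, in electronic energy in the gas phase. A third functional brings a basis set of its own, and with B3LYP-D3(BJ)/def2-SVP as the reference, M06-2X/6-31G(d)//B3LYP-D3(BJ)/def2-SVP gives a barrier, counted from the separated molecules, that is 3.0 kcal/mol higher, in electronic energy in the gas phase. The remaining level uses the basis set of the geometry's own level, and with B3LYP-D3(BJ)/def2-SVP as the reference, ωB97X-D/def2-SVP//B3LYP-D3(BJ)/def2-SVP gives a barrier, counted from the separated molecules, that is 4.7 kcal/mol higher, in electronic energy in the gas phase.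

Now the barriers themselves, in that order, starting from the reference. The calculation arrives at a barrier of 9.2 kcal/mol in electronic energy above the separated molecules at B3LYP-D3(BJ)/def2-SVP in the gas phase. The change of basis set gives a barrier of 13.3 kcal/mol in electronic energy above the separated molecules at B3LYP-D3(BJ)/def2-TZVP//B3LYP-D3(BJ)/def2-SVP in the gas phase. The second functional gives a barrier of 8.0 kcal/mol in electronic energy above the separated molecules at PBE0-D3(BJ)/def2-SVP//B3LYP-D3(BJ)/def2-SVP in the gas phase, and with the other basis set it gives a barrier of 11.2 kcal/mol in electronic energy above the separated molecules at PBE0-D3(BJ)/def2-TZVP//B3LYP-D3(BJ)/def2-SVP in the gas phase. The third functional stands at a barrier of 12.2 kcal/mol in electronic energy above the separated molecules at M06-2X/6-31G(d)//B3LYP-D3(BJ)/def2-SVP in the gas phase. The remaining level stands at a barrier of 13.9 kcal/mol in electronic energy above the separated molecules at ωB97X-D/def2-SVP//B3LYP-D3(BJ)/def2-SVP in the gas phase.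

What separates the two ends of the step, level by level? The reference entry is a reaction energy of -49.2 kcal/mol in electronic energy between the separate, relaxed molecules of the two sides at B3LYP-D3(BJ)/def2-SVP in the gas phase. The change of basis set gives a reaction energy of -40.7 kcal/mol in electronic energy between the separate, relaxed molecules of the two sides at B3LYP-D3(BJ)/def2-TZVP//B3LYP-D3(BJ)/def2-SVP in the gas phase. For the second functional the entries are a reaction energy of -58.4 kcal/mol in electronic energy between the separate, relaxed molecules of the two sides at PBE0-D3(BJ)/def2-SVP//B3LYP-D3(BJ)/def2-SVP in the gas phase and a reaction energy of -51.3 kcal/mol in electronic energy between the separate, relaxed molecules of the two sides at PBE0-D3(BJ)/def2-TZVP//B3LYP-D3(BJ)/def2-SVP in the gas phase. The third functional gives a reaction energy of -56.0 kcal/mol in electronic energy between the separate, relaxed molecules of the two sides at M06-2X/6-31G(d)//B3LYP-D3(BJ)/def2-SVP in the gas phase. The series closes with a reaction energy of -56.5 kcal/mol in electronic energy between the separate, relaxed molecules of the two sides at ωB97X-D/def2-SVP//B3LYP-D3(BJ)/def2-SVP in the gas phase.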